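Question: starting from the drawn structures, how does `C[C@@]1(O)CN2C[C@H]21` fall apart into `C=C(O)CN1C=C1` and `[H][H]`, where on the path does the transition state lie, and how high is the barrier?

The labelled reaction is `O[C@:2]1([CH3:4])CN2[CH2:6][C@H:3]21>>O[C:2](CN1[CH:6]=[CH:3]1)=[CH2:4].[H][H]`. In the reactant, C2 is a ring carbon that carries a hydroxyl group and the methyl carbon C4; H4 is one of the methyl hydrogens. C2 is also joined to C3, and C3 belongs to the three-membered ring that it makes up with the nitrogen atom and C6. C6 is a methylene carbon, and H6 is one of its hydrogens. A further methylene group links C2 to the nitrogen atom and is still there in the product. Four bonds are made or lost as drawn. C2-C3 breaks, which opens the ring that holds C2. C4-H4 breaks and C6-H6 breaks. H4-H6 forms, which gives the dihydrogen molecule. On the carbon skeleton, C4-C2 rises to a double bond that carries the hydroxyl group, and C6-C3 rises to a double bond inside the three-membered ring. The reacting atoms C2, C4, H4, H6, C6 and C3 form a ring of six atoms at the transition state.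

What would one expect from the structures alone? The forecaster mistook C2-C3 for the link between two small rings, which in fact share the bond from C3 to the nitrogen atom, and reasoned that C2-C3 should be the bond readiest to go. It expected the nitrogen atom next to C3 to support the centre that would be left there. The forecaster thought that C2-C3 would therefore stretch before C4-H4 changes. It expected the two hydrogens to be able to pair only once C2 and C3 had separated. The path should then run in two stages through one transition state: ring opening, then loss of dihydrogen. The forecaster judged that the products should lie high in energy, so the transition state should be late. It expected the cost to sit in pulling hydrogens from a plain methyl group and a plain ring methylene, and it guessed a barrier on that footing.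

Now along the path. Two conventions are needed: barriers are counted from the minimum at the reactant end of the path; unless something else is named they are given in electronic energy, in the gas phase, at B3LYP-D3(BJ)/def2-SVP, and the bond orders are of Wiberg's kind, in the IAO basis. The place to look near the reactant end is the C2-C3 distance, set beside the two bonds from carbon to hydrogen. The calculation gives this point as follows: 23% into the stretch of the path in which the bonds change, the electronic energy at B3LYP-D3(BJ)/def2-SVP in the gas phase stands at 52.0 kcal/mol above the minimum at the reactant end of the path; H4-H6 is 1.72 Å long (bond order 0.01), C4-H4 is 1.10 Å long (0.92), C2-C3 is 2.23 Å long (0.69), C6-H6 is 1.10 Å long (0.93). What to look at next is the gap between H4 and H6 and the state of the four bonds at the top of the profile. There, 68% into that stretch the energy stands at 107.5 kcal/mol; H4-H6 is 0.90 Å long (bond order 0.58), C4-H4 is 1.64 Å long (0.27), C2-C3 is 2.45 Å long (0.21), C6-H6 is 1.57 Å long (0.31). As to where the top lies, the transition state comes at 68% of the stretch of the path in which the bonds change. On its character, the blind forecast that the transition state would be late holds: judged by how far the bond changes have come, the transition state is late.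

Do the bonds change one by one? On the sequence, the forecast that C2-C3 would change before C4-H4 along the path has the numbers leaning in its favour: they put C2-C3 ahead, though not by enough on every measure for a firm call. For the two bonds from carbon to hydrogen, the calculation finds that C4-H4 and C6-H6 are about equally far along at the transition state. On the form of the path, the blind forecast that the path would run in two stages does not hold: the path has a single stage.

How high is the climb? The calculation gives a 107.5 kcal/mol barrier in electronic energy above the minimum at the reactant end of the path at B3LYP-D3(BJ)/def2-SVP in the gas phase. Single-point energies on the same geometries give a 118.0 kcal/mol barrier in electronic energy above the minimum at the reactant end of the path at ωB97M-V/def2-TZVP//B3LYP-D3(BJ)/def2-SVP in the gas phase. On the height, the blind forecast of 72.0 kcal/mol for the barrier in electronic energy above the minimum at the reactant end of the path at B3LYP-D3(BJ)/def2-SVP in the gas phase came out 35.5 kcal/mol too low.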